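At the reactant end of the path stand two molecules, on the left of the reaction as drawn: `Clc1cccc(/[CH:9]=[S+:7]/[O-:3])c1.FC(F)(F)[C:1]#[CH:2]>>FC(F)(F)[C:1]1=[CH:2][O:3][S:7][C@@H:9]1c1cccc(Cl)c1`. The step drawn here, read from left to right, is a 1,3-dipolar cycloaddition of a sulfine (a thiocarbonyl oxide) to an alkyne.

In the sulfine, C9 carries one hydrogen and a phenyl ring with chlorine in the meta position, and it is doubly bonded to S7. S7 bears the formal positive charge and is singly bonded to O3, which bears the formal negative charge. In the alkyne, C1 carries the trifluoromethyl group and is triply bonded to C2, the terminal carbon with its hydrogen.

Two bonds form: C9-C1 and O3-C2. The drawn product holds a ring of five atoms. Going round it, one meets C1, C2, O3, S7 and C9. C9-S7 drops to a single bond. C1-C2 is triple in the alkyne and double in the drawn product. The formal charges on S7 and O3 are absent from the product as drawn. C9 now carries four different neighbours: its hydrogen, the chlorinated ring, S7 and C1. The trifluoromethyl group stands on the ring carbon next to C9, and the hydrogen-bearing ring carbon C2 is joined to O3.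

What follows is electronic energy at B3LYP-D3(BJ)/def2-SVP in the gas phase wherever nothing else is named, with each barrier counted from the complex of the two partners. By bond order is meant the Wiberg bond order in the IAO basis, by charge the IAO charge.

The pairs of atoms to look at along the path are C9 with C1 and O3 with C2. At 26% of the stretch of the path in which the bonds change the electronic energy at B3LYP-D3(BJ)/def2-SVP in the gas phase is 12.1 kcal/mol above the complex of the two partners, with C9-C1 at 2.46 Å (bond order 0.16), O3-C2 at 2.17 Å (0.21).

Where does the transition state lie? The transition state comes at 38% of the stretch of the path in which the bonds change.

How far have the bond changes come at that saddle point? Judged by how far the bond changes have come at the transition state, 28% on average (under 40% early, over 60% late), the transition state is early; the per cent of the stretch says where it lies on the way, which is another measure.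

How high is the barrier? The calculation gives a barrier of 13.5 kcal/mol in electronic energy above the complex of the two partners at B3LYP-D3(BJ)/def2-SVP in the gas phase. Beside it stands a barrier of 20.2 kcal/mol in electronic energy above the complex of the two partners at ωB97M-V/def2-TZVP//B3LYP-D3(BJ)/def2-SVP in the gas phase.

The path has a single stage.

Past the transition state, the atoms to look at are again C9, C1, O3 and C2. At 96% of the stretch of the path in which the bonds change the electronic energy at B3LYP-D3(BJ)/def2-SVP in the gas phase is 41.1 kcal/mol below the complex of the two partners, with C9-C1 at 1.67 Å (bond order 0.92), O3-C2 at 1.38 Å (1.07). At 96% of that stretch the path is not yet at its end: the energy there lies 20.4 kcal/mol above the minimum at the product end of the path. The step has a reaction energy of -61.5 kcal/mol in electronic energy between the minima at the two ends of the path at B3LYP-D3(BJ)/def2-SVP in the gas phase. The def2-SVP basis is too small for the bonds of oxidised sulfur. B3LYP-D3(BJ)/def2-SVP puts this step's reaction energy too low: on the same geometries ωB97M-V/def2-TZVP gives -54.1 kcal/mol.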